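In `C/[CH:2]=[CH:4]/[CH:3]=[CH2:9].CC1(C)CC(C)(C)[C:6]1=[S:1]>>CC1(C)CC(C)(C)[C:6]12[CH2:9][CH:3]=[CH:4][C@@H:2](C)[S:1]2`, one methyl group sits on C2, and four methyl groups sit in pairs on the two ring neighbours of C6. The step drawn here, read from left to right, is a hetero-Diels-Alder reaction of a diene with a thiocarbonyl compound. The diene is a chain of four carbons with a methyl branch: C2 carries one hydrogen besides its methyl group, C4 and C3 carry one hydrogen each, and C9 is a methylene end. Its double bonds are C4-C2 and C9-C3, joined by C3-C4. The thiocarbonyl compound holds C6 in a four-membered carbon ring whose fourth atom is a methylene carbon, and S1 stands outside that ring, double-bonded to C6. Two bonds form: C9-C6 at one end of the diene and C2-S1 at the other. C9-C3, C4-C2 and C6-S1 each drop to a single bond, and C3-C4 rises to a double bond. The product has a new six-membered ring containing sulfur and one double bond. C6 is now a spiro centre bearing S1 and C9, and C2 is a stereocentre bearing S1, its methyl group and one hydrogen. In this class two molecules meet at the saddle point; its barriers here are measured from the separated molecules, at B3LYP-D3(BJ)/def2-SVP, gas phase, on that level's own geometries and harmonic frequencies. To the electronic barrier is added the change in zero-point energy, the energy that a molecule's vibrations keep even at absolute zero. This step's barrier goes from 12.7 kcal/mol in electronic energy to 14.7 kcal/mol with zero-point energy: by +2.0 kcal/mol. The class is counted over 148 steps: their median correction is +1.4 kcal/mol, and four in five of them fall between +0.9 kcal/mol and +1.8 kcal/mol; the step told here lies over that range. With 1.4 kcal/mol added, the electronic barrier met the barrier with zero-point energy within 0.5 kcal/mol in at least four of five counted steps; the same serves for a further step of the class. Tried on this step: 12.7 kcal/mol and 1.4 kcal/mol add up to 14.1 kcal/mol; the calculation gives 14.7 kcal/mol: 0.6 kcal/mol off, outside the margin.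

How often such an estimate holds was counted on some computed cases of the class; for further cases it may hold less often.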